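Bonds to make and break in `O=[N+]([O-])/[CH:4]=[CH:6]/[CH:3]=[CH:8]/CCCC[CH:5]=[CH2:2]>>O=[N+]([O-])[C@@H:4]1[CH2:2][C@@H:5]2CCCC[C@@H:8]2[CH:3]=[CH:6]1`: I count two to make, C8-C5 and C4-C2. I find none that breaks outright. The other changes are in bond order. C3-C6 rises to a double bond. C8-C3 drops to a single bond. C6-C4 drops to a single bond. C5-C2 drops to a single bond.

Now the skeleton. The nitro group stands on C4. A chain of four methylene groups links C8 to C5. C2 is the methylene end. The product carries two six-membered rings that share a bond. The step drawn here, read from left to right, is an intramolecular Diels-Alder reaction.

I commit to one set of structures. The saddle point and the minima on both sides were optimised at B3LYP-D3(BJ)/def2-SVP. In the calculation the ring fusion at the saddle point is cis. Every other level here is a single point on those geometries.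

Two questions stay open. How high is this barrier at each level? How far apart do the numbers lie for this one saddle point?

I fix the convention now: energies are given in electronic energy at B3LYP-D3(BJ)/def2-SVP in the gas phase and a barrier is counted from the reactant at its lowest located minimum, unless something else is named. I begin with the geometry's own level, where the calculation gives a 17.6 kcal/mol barrier in electronic energy above the reactant at its lowest located minimum at B3LYP-D3(BJ)/def2-SVP in the gas phase. The next single point brings a 15.9 kcal/mol barrier in electronic energy above the reactant at its lowest located minimum at PBE0-D3(BJ)/def2-SVP//B3LYP-D3(BJ)/def2-SVP in the gas phase. The one after it brings a 24.8 kcal/mol barrier in electronic energy above the reactant at its lowest located minimum at ωB97X-D/def2-TZVP//B3LYP-D3(BJ)/def2-SVP in the gas phase.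

Now the far end of the path, the product against the reactant. I write down a reaction energy of -40.2 kcal/mol in electronic energy between the reactant and the product, each at its lowest located minimum at B3LYP-D3(BJ)/def2-SVP in the gas phase. Beside it goes a reaction energy of -50.2 kcal/mol in electronic energy between the reactant and the product, each at its lowest located minimum at PBE0-D3(BJ)/def2-SVP//B3LYP-D3(BJ)/def2-SVP in the gas phase. The third entry is a reaction energy of -41.8 kcal/mol in electronic energy between the reactant and the product, each at its lowest located minimum at ωB97X-D/def2-TZVP//B3LYP-D3(BJ)/def2-SVP in the gas phase.

Back to the barrier, and I take the levels in the same order, each against the geometry's own. For the second level, from B3LYP-D3(BJ)/def2-SVP to PBE0-D3(BJ)/def2-SVP//B3LYP-D3(BJ)/def2-SVP the barrier, counted from the reactant at its lowest located minimum, falls by 1.7 kcal/mol; both barriers are in electronic energy in the gas phase. For the third, from B3LYP-D3(BJ)/def2-SVP to ωB97X-D/def2-TZVP//B3LYP-D3(BJ)/def2-SVP the barrier, counted from the reactant at its lowest located minimum, rises by 7.2 kcal/mol; both barriers are in electronic energy in the gas phase.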